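`O=C1CC[N+:6](=[CH2:2])[N-:5]1.COC[CH:9]=[CH2:3]`

What happens to this cycloaddition when the methoxymethyl group on C9 is replaced by a methoxycarbonyl group?

Start with the drawing, `O=C1CC[N+:6](=[CH2:2])[N-:5]1.COC[CH:9]=[CH2:3]>>COC[C@@H:9]1[N:5]2C(=O)CC[N:6]2[CH2:2][CH2:3]1`. The dipole is `O=C1CC[N+:6](=[CH2:2])[N-:5]1`, with the methylene carbon C2 doubly bonded to the positive nitrogen N6 and the negative charge on N5, which is bonded to the ring carbonyl. The alkene is `COC[CH:9]=[CH2:3]`: C3 is its unsubstituted end, and C9 carries the methoxymethyl group, joined through a saturated carbon. In the other member the alkene is `COC(=O)[CH:9]=[CH2:3]`, and C9 carries the methoxycarbonyl group, joined through its carbonyl carbon. The two reactions differ in that one group. Two bonds form, C2-C3 and N5-C9, while C2-N6 and C3-C9 each drop to a single bond. The varied group therefore sits directly on an atom that gains a bond.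

What might one guess from this alone? The forecaster reasoned that this dipole would pair best with an electron-poor alkene. It expected the ester to lower the empty orbital of the alkene through direct conjugation with the double bond. The forecaster thought a saturated carbon would insulate the methoxymethyl group from the double bond. That alkene would behave like a simple terminal olefin and should be a poor partner for the dipole. The forecaster concluded that the methoxycarbonyl member would have the lower barrier. It also guessed how wide the gap would be.

Unless something else is named, barriers are counted from the separated molecules and given in electronic energy, in the gas phase, at ωB97M-V/def2-TZVP//B3LYP-D3(BJ)/def2-SVP. The blind forecast that the methoxycarbonyl member would have the lower barrier holds: the barrier in electronic energy above the separated molecules at ωB97M-V/def2-TZVP//B3LYP-D3(BJ)/def2-SVP in the gas phase for the methoxymethyl member, 4.7 kcal/mol, is higher than that for the methoxycarbonyl member, 2.7 kcal/mol. On the width of the gap, the blind forecast of 5.0 kcal/mol for the gap by which the methoxycarbonyl member would lie below the other, both barriers taken in electronic energy above the separated molecules at ωB97M-V/def2-TZVP//B3LYP-D3(BJ)/def2-SVP in the gas phase, came out 3.0 kcal/mol too large. In the calculation, the barrier in electronic energy above the separated molecules at ωB97M-V/def2-TZVP//B3LYP-D3(BJ)/def2-SVP in the gas phase of the methoxymethyl member lies 2.0 kcal/mol above that of the methoxycarbonyl member.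

Now take the two transition states. The calculation has an endo transition state for each member, with the carbonyl on C9 s-cis in the methoxycarbonyl member. The bond orders are of Wiberg's kind, in the IAO basis, at B3LYP-D3(BJ)/def2-SVP. The group stands on C9. The bond to ask about is N5-C9, and beside it the other new bond, C2-C3. The two members are about the same in the mean share of their change in bond order that the two forming bonds have made, the share of its change in bond order that C2-C3 has made and the share of its change in bond order that N5-C9 has made, all at the transition state. Inside the methoxycarbonyl member, at the transition state of the methoxycarbonyl member, N5-C9 is less advanced than C2-C3.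

How evenly do the two new bonds change? The synchronicity at the transition state of the methoxymethyl member, 0.76, is larger than that at the transition state of the methoxycarbonyl member, 0.63. And where on the path do the transition states stand? The transition state is early in both members.

Each step ends at its product, `COC[C@H]1CCN2CCC(=O)N12` for the methoxymethyl member and `COC(=O)[C@@H]1CCN2CCC(=O)N12` for the methoxycarbonyl member. The reaction energy in electronic energy between the separate, relaxed molecules of the two sides at ωB97M-V/def2-TZVP//B3LYP-D3(BJ)/def2-SVP in the gas phase for the methoxycarbonyl member, -43.9 kcal/mol, is higher than that for the methoxymethyl member, -48.9 kcal/mol.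

One more pair of barriers comes from the method behind the geometries: the barrier in electronic energy above the separated molecules at B3LYP-D3(BJ)/def2-SVP in the gas phase for the methoxycarbonyl member, -4.0 kcal/mol, is lower than that for the methoxymethyl member, -1.8 kcal/mol.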